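`COC(=O)C[C@@:8]1(C)[CH2:1][C:2](=O)[O:7]1`

Where does the saddle point of this step lie on its path, and does it stand where the rest of its class stands?

The bonds to follow are C1-C2, C8-O7, C1-C8 and O7-C2, and all four stand in `COC(=O)C[C@@:8]1(C)[CH2:1][C:2](=O)[O:7]1>>COC(=O)C[C:8](C)=[CH2:1].O=[C:2]=[O:7]`.

As drawn, from left to right, this step is a loss of carbon dioxide from a beta-lactone ([2+2] cycloreversion to an alkene).

Let us read the left side slowly. The reactant is `COC(=O)C[C@@:8]1(C)[CH2:1][C:2](=O)[O:7]1`, and it holds a four-membered ring. Walk round that ring and you pass C8, C1, C2 and O7, then come back to C8. C1 is a plain methylene carbon with two hydrogens on it. C2 is the carbonyl carbon of the lactone: it bears a doubly bonded oxygen outside the ring and is joined to O7 inside it. O7 is the ring oxygen, joined to C2 on one side and to C8 on the other. C8 has four different neighbours: O7, C1, a methyl group, and a methylene group that leads on to a methyl ester group. C8 carries no hydrogen, and it is the stereocentre of the reactant.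

Now the changes. C1-C2 breaks, and C8-O7 breaks. These two bonds share no atom, so the ring comes apart into two pairs: C1 with C8, and C2 with O7. C1-C8 rises to a double bond, and C1 becomes the methylene end of the alkene `C=C(C)CC(=O)OC`. O7-C2 rises to a double bond, and C2 leaves with its two oxygens as `O=[C:2]=[O:7]`. The carbonyl oxygen on C2 is the other oxygen of that small molecule.

Next, what stays. The methyl group and the side chain with its ester group remain on C8, which has three carbon neighbours in the alkene and is a stereocentre no longer. Both of these groups sit on C8, and C1 keeps its two hydrogens: no hydrogen moves in this step. The ester group at the end of the side chain has no bond on the list of changes. No atom in any of the three molecules carries a formal charge.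

Energies are electronic, at B3LYP-D3(BJ)/def2-SVP in the gas phase, counted from the minimum at the reactant end of the path; how far a bond has come means the share made of its change in Wiberg bond order between the path's two ends.

The step has a barrier of 32.1 kcal/mol and a reaction energy of -13.3 kcal/mol.

The saddle point has C1-C2 at 1.73 Å (bond order 0.63) and C8-O7 at 2.22 Å (bond order 0.16).

The 142 steps of its class, computed alike, have a median of 59% for how far the two breaking bonds have come at the saddle point, and eight of ten lie between 57% and 60%; here it is 58% on the mean: this step lies at the lower edge of that span, within a point of its end.

Halved at the median of their reaction energies, -14.7 kcal/mol, these steps show a median of 59% at the saddle points of the more downhill half and of 59% in the other half: within a point of each other: in this class the two halves do not part; this step is of the less downhill half.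

Its class beside two others computed alike, in the order of their median reaction energies; each gives that median and the median of how far the bonds have come at the saddle points: 166 steps of the kind a 1,3-dipolar cycloaddition of a nitrile ylide to an alkene: -61.9 kcal/mol, 23%; this step's own class, 142 steps: -14.7 kcal/mol, 59%; 90 steps of the kind a retro-Diels-Alder loss of an alkyne from a 7-oxanorbornadiene to a furan: +11.2 kcal/mol, 60%.

Of every 100 steps of this step's class 0 have the bond in C1-C2's place further along at the saddle point, 98 the one in C8-O7's place, and in 2 the two are level or no call can be made; in this step C8-O7 is the further along.

A next step of this step's class has 2 points to allow for around the class's median: eight of ten or more of its steps keep within that. At the more reliable ωB97M-V/def2-TZVP the median reaction energy for the 1,3-dipolar cycloaddition of a nitrile ylide to an alkene would be about -70 kcal/mol in place of -61.9 kcal/mol.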